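I read the step as drawn: `c1(OC)c(OC[C@@H]2SCCN2C(C([C:4](=O)[O-:3])(C)C)=O)cccc1.[CH3:9][Br:5]>>C(N1CCS[C@H]1COc1c(cccc1)OC)(C(C)([C:4]([O:3][CH3:9])=O)C)=O.[Br-:5]`. O3 is the charged oxygen of the carboxylate on C4. C4 also carries a second oxygen, and its other neighbour is a carbon with two methyl groups, which bears an amide carbonyl in turn. C9 is a methyl carbon with three hydrogens and Br5 on it. Two bonds change as drawn: O3-C9 forms and C9-Br5 breaks. The drawing shows a halide displacement at carbon by a carboxylate. I commit to that reading and turn to what is open. What is the barrier? And which of its numbers do I mean when I say that? I need an energy now. Gas-phase electronic energy is meant, counted from the separated molecules, except where stated. Energies and geometries were computed with OrbMol v2, a neural network potential. I begin with the bare electronic number. This step has a barrier that comes to 2.2 kcal/mol in electronic energy above the isolated molecules. Next I change the kind of energy and go to free energy. The treatment of low modes after Grimme gives each vibration an entropy between that of a harmonic oscillator and that of a free rotor, the softer the vibration the closer to the rotor, while zero-point energy and enthalpy stay harmonic. On the scale of free energy (1 atm, 298 K, low modes after Grimme), the barrier from the isolated molecules stands 12.7 kcal/mol higher than in electronic energy. I write that down: the step now has a barrier that comes to 14.9 kcal/mol in free energy above the separated molecules. That deals with the kind of energy. Now the other question: from where is the barrier counted? Do the two partners stand apart, or do they lie against each other? I take the second case now. Counting from the complex of both partners instead of the separated molecules puts 12.5 kcal/mol on the electronic barrier. The saddle point then carries a barrier that comes to 14.7 kcal/mol in electronic energy above the two partners' complex. I go back to the other kind of energy once more, and the same saddle point has a barrier that comes to 16.1 kcal/mol in free energy above the partners' complex. The path began from a single initial conformer. The potential imitates ωB97M-V in def2-TZVPD.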